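`c1cc(ccn1)-c1n([C@H:1]([CH:6]2[CH2:5][CH2:2][CH2:3][CH2:4][CH2:7]2)C(NC2CCCCC2)=O)c2ccccc2n1`

C1 is bonded to C6 of the moving ring and carries a hydrogen, the carbonyl carbon of an amide and a nitrogen of a benzimidazole. The amide nitrogen bears another cyclohexane ring. The benzimidazole carbon between its nitrogens bears a pyridine ring, joined at the carbon opposite the pyridine nitrogen. The whole compound reads `c1cc(ccn1)-c1n([C@H:1]([CH:6]2[CH2:5][CH2:2][CH2:3][CH2:4][CH2:7]2)C(NC2CCCCC2)=O)c2ccccc2n1`. The moving part is the ring C6-C5-C2-C3-C4-C7, closed by the bond C7-C6. C6 is the one ring atom with a substituent, and the remaining ring carbons bear hydrogens alone. The motion is a cyclohexane ring passing out of its chair. The chair is the one in which C1 on C6 is equatorial. A chair lies at the start and a twist-boat at the end. The origin of energies and geometries is OrbMol v2, a neural network potential.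

The forecaster began from the unsubstituted ring as a baseline, reasoning that leaving the chair meant eclipsing several ring bonds at a crest and that the twist-boat beyond it kept some torsional strain. Attention then turned to the only substituent, the large group on C6, which sat comfortably at the start with its arms turned away from the hydrogens on C5 and C7. The twist-boat offered several sites, and the forecaster judged that the ring could place C6 where the group met no serious axial-like clash. The torsions around C6 were still going to shift, and the benzimidazole and amide were likely to pack a little worse against the ring, while contact between the aromatic system and the ring hydrogens might be partly lost or partly regained; these effects were taken to cancel roughly. The crest was placed near the parent value, perhaps a touch above it, as flattening near C6 pushed C5 and C7 toward the group. The endpoint was likewise put a shade above the parent value.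

How much does the crossing cost? Barriers start from the starting minimum, as gas-phase electronic energy, where nothing else is named. The computation yields a 10.7 kcal/mol barrier in electronic energy. The path was traced from a single starting conformer. The forecast of 10.9 kcal/mol for the barrier in electronic energy lay 0.2 kcal/mol too high. The end lies 5.2 kcal/mol above the start in electronic energy. The guess for the end minus the start in electronic energy, 5.8 kcal/mol, was 0.6 kcal/mol too high. The potential aims to copy ωB97M-V/def2-TZVPD. The same crossing carries a free energy barrier of 11.0 kcal/mol at 298 K (Grimme's treatment of low modes). In free energy at 298 K the end lies at 4.7 kcal/mol against the start. The twist-boat faces a return barrier of 5.5 kcal/mol in electronic energy. The total pucker of the ring reads 0.58 Å in the transition structure, against 0.58 Å in the chair and 0.79 Å in the twist-boat. The opposite chair lies beyond this step and was left out.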